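Exam question: in the step `CC(=O)[N-:3]/[N+:7](C)=[N:9]/C.c1cncc([C:8]#[CH:5])c1>>CC(=O)[N:3]1[N:7](C)[N:9](C)[CH:5]=[C:8]1c1cccnc1`, how far have the forming bonds come at the transition state, and how high is the barrier?

The forecaster could see the structures, the bonds that change, the level and the medium, and it could see no number of the calculation. The step drawn here, read from left to right, is a 1,3-dipolar cycloaddition of an azimine to an alkyne. Partner A is `C/[N:9]=[N+:7](\C)[N-:3]C(C)=O`, which bears N3, N7 and N9, and partner B is `[CH:5]#[C:8]c1cccnc1`, which bears C5 and C8. N3 bears the acetyl group and N9 a methyl group, and N7 with its own methyl group stands between them. C5 is the alkyne carbon with the hydrogen and C8 the one with the pyridine ring. N9-C5 and N3-C8 are the two new bonds, and the product is a five-membered ring.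

The forecaster reasoned that the acetyl group would draw the negative charge of N3 into the carbonyl and leave N3 less nucleophilic. It thought that C8 with its pyridyl ring would be the harder alkyne end to reach. The forecaster expected C5 to be the easier end for N9. It reasoned that the pyridine ring would make C5 the more electrophilic carbon. From these arguments the forecaster expected N9-C5 to be the shorter of the two forming bonds at the transition state. The forecaster reasoned that the azimine would stay reactive despite the acetyl group. It expected the terminal alkyne to be unactivated but easy to reach. The forecaster assumed that counting from the complex would leave part of the entropic cost already paid. The forecaster pictured the transition state as central, with the dipole bent and the ring already clearly shaped.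

Now the answer. The saddle point has a single imaginary frequency of 393i cm-1, and the path has a single stage. The optimised structure has N9-C5 measuring 1.95 Å at the transition state; the forecast of 2.15 Å for N9-C5 came out 0.20 Å too long. The other forming bond stands at N3-C8 measuring 2.45 Å; the forecast of 2.35 Å for N3-C8 came out 0.10 Å too short, which counts as a hit. The path ends with N9-C5 measuring 1.41 Å at the product end of the path and N3-C8 measuring 1.44 Å.

How far has the bonding come? Bond orders are Wiberg bond orders in the IAO basis and charges are IAO charges, at B3LYP-D3(BJ)/def2-SVP. The new contacts carry an N9-C5 bond order of 0.43 at the transition state and an N3-C8 bond order of 0.19. The three bonds that stay in place have an N9-N7 bond order of 1.32, an N7-N3 bond order of 1.27 and a C5-C8 bond order of 2.41. N9-C5 has covered 40% of the way to its product bond order, and N3-C8 has covered 18% of the way to its product bond order. The two forming bonds show a synchronicity of 0.64 at the transition state. The two forming bonds have made 29% of their change in bond order on average at the transition state. The blind forecast that the transition state would be central does not hold: this is an early transition state.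

The energies remain. Barriers are counted from the complex of the two partners; unless something else is named they are given in free energy (low modes after Grimme, 1 M), in the gas phase, at M06-2X/def2-TZVP//B3LYP-D3(BJ)/def2-SVP. For the frontier orbitals of the pair, the gap from the HOMO of partner A to the LUMO of partner B at B3LYP-D3(BJ)/def2-SVP, 5.0 eV, and the gap from the HOMO of partner B to the LUMO of partner A at B3LYP-D3(BJ)/def2-SVP, 4.8 eV, are about the same. Across the whole path the calculation arrives at a -45.1 kcal/mol reaction energy in free energy (low modes after Grimme, 1 M) between the minima at the two ends of the path at M06-2X/def2-TZVP//B3LYP-D3(BJ)/def2-SVP in the gas phase. The cost of reaching the saddle point can be split into its parts: the 6.6 kcal/mol of electronic energy to distort partner A, the 9.7 kcal/mol of electronic energy to distort partner B and the electronic interaction energy of -10.4 kcal/mol between them add up to the barrier of 5.9 kcal/mol in electronic energy above the separated molecules at B3LYP-D3(BJ)/def2-SVP in the gas phase. The climb from the complex comes out as a 23.5 kcal/mol barrier in free energy (low modes after Grimme, 1 M) above the complex of the two partners at M06-2X/def2-TZVP//B3LYP-D3(BJ)/def2-SVP in the gas phase. The blind forecast of 19.0 kcal/mol for the barrier in free energy (low modes after Grimme, 1 M) above the complex of the two partners at M06-2X/def2-TZVP//B3LYP-D3(BJ)/def2-SVP in the gas phase came out 4.5 kcal/mol too low.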